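The groups at the reacting atoms can be read from the reaction as drawn, `c1ccc(-[c:7]2[n:6][n:9][n:8](-c3ccoc3)[n:3]2)cc1>>c1ccc([C:7]#[N+:3][N-:8]c2ccoc2)cc1.[N:6]#[N:9]`. C7 carries a phenyl group through a carbon-carbon single bond, and N8 carries a furyl group, joined through a ring carbon that has no bond to the furan oxygen. As drawn, from left to right, this step is a loss of dinitrogen from a 2,5-disubstituted tetrazole to a nitrile imine.

The reactant holds one five-membered ring of one carbon and four nitrogens, and the path round it from C7 runs through N6, N9, N8 and N3 back to C7. C7 and N8 are the two substituted ring atoms; N3 links them by one path, and the pair N6 and N9 links them by the other. N3, N6 and N9 bear neither a substituent nor a hydrogen. Two bonds break, C7-N6 and N8-N9, and both lie in the ring. These two bonds flank the pair N6 and N9, which departs as dinitrogen, `[N:6]#[N:9]`, with N9-N6 drawn as a triple bond. The three ring atoms that remain, C7, N3 and N8, stay linked as an open chain, `c1ccc([C:7]#[N+:3][N-:8]c2ccoc2)cc1`, and the phenyl and furyl groups stay on the atoms that carried them in the reactant. New in this chain is the triple bond C7-N3. N3 now bears a formal positive charge and N8 a formal negative charge, whereas the reactant is drawn with formal charges on none of its atoms.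

Electronic energies in the gas phase, barriers from the reactant at its lowest located minimum; both levels on geometries from B3LYP-D3(BJ)/def2-SVP. The barrier of this step: 39.1 kcal/mol at B3LYP-D3(BJ)/def2-SVP; 47.5 kcal/mol at ωB97M-V/def2-TZVP; the move, +8.4 kcal/mol. Eight of ten of the 125 steps of its class computed alike show a move between +6.8 kcal/mol and +9.0 kcal/mol, with a median of +7.9 kcal/mol: this step lies inside that span. A next step of this class computed alike: its barrier at B3LYP-D3(BJ)/def2-SVP plus the class's median, give or take 1.1 kcal/mol, is what to expect at ωB97M-V/def2-TZVP: it held in eight of ten or more of these steps. On this step itself 39.1 kcal/mol with the median added gives 47.0 kcal/mol, 0.5 kcal/mol from the 47.5 kcal/mol at ωB97M-V/def2-TZVP: within that allowance.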